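Which bonds change in `C/[CH:8]=[N+:7](/C)[O-:6].C/[CH:9]=[N:1]/C>>C[C@@H:8]1[N:7](C)[O:6][C@@H:9](C)[N:1]1C`, and what does the barrier of this step come to in two kinds of calculation?

The nitrone `C/[CH:8]=[N+:7](/C)[O-:6]` has a methyl group and a hydrogen on C8. Next to C8 stands N7, which carries a methyl group and a positive formal charge, and O6 on N7 carries a negative formal charge. The imine `C/[CH:9]=[N:1]/C` has a methyl group and a hydrogen on C9, and a methyl group on N1. The step drawn here, read from left to right, is a 1,3-dipolar cycloaddition of a nitrone to an imine.

Each molecule holds one carbon-nitrogen double bond: C8-N7 in the nitrone and N1-C9 in the imine. The nitrone brings three atoms to the step, C8, N7 and O6, with C8 and O6 as the two ends of that chain. The imine brings two atoms, N1 and C9. Two bonds form. C8-N1 links the nitrone carbon to the imine nitrogen, and O6-C9 links the nitrone oxygen to the imine carbon. C8-N7 drops to a single bond, and N1-C9 drops to a single bond. N7-O6 is drawn as a single bond on both sides of the arrow. The transition state is endo, and at the saddle point the reacting atoms form a ring of five atoms.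

The product `C[C@@H:9]1[O:6][N:7](C)[C@@H:8](C)[N:1]1C` is a saturated ring of five atoms and carries no formal charge. In it, C8 bears its methyl group and hydrogen between N7 and N1, and C9 bears its methyl group and hydrogen between O6 and N1. Both carbons are drawn as stereocentres.

Electronic energies in the gas phase, barriers from the separated molecules; both levels on geometries from B3LYP-D3(BJ)/def2-SVP. This step's barrier reads 25.8 kcal/mol at B3LYP/def2-SVP and 17.1 kcal/mol at B3LYP-D3(BJ)/def2-SVP, a move by -8.7 kcal/mol. Its class, 47 steps computed alike, has a median of -8.0 kcal/mol for that change, with eight of ten from -8.9 kcal/mol to -6.7 kcal/mol: this step lies inside that span. For a next step of this class computed alike: add the class's median to the barrier at B3LYP/def2-SVP and allow for 1.3 kcal/mol: in eight of ten or more of these steps the sum lay that near the barrier at B3LYP-D3(BJ)/def2-SVP. On this step itself 25.8 kcal/mol with the median added gives 17.8 kcal/mol, 0.7 kcal/mol from the 17.1 kcal/mol at B3LYP-D3(BJ)/def2-SVP: within that allowance; taken as it is, the barrier at B3LYP/def2-SVP misses that at B3LYP-D3(BJ)/def2-SVP by 8.7 kcal/mol; this step is one of the 47 steps counted.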